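Take the reaction as drawn, `Oc1c2cccc(c2nc(c1C(=O)Nc1nccs1)[C@@H]([NH2+:5][C@@:8](Oc1ccccc1)([O-:2])OC(C)(C)C)CC)C(F)(F)F.[nH:9]1cccc[c:1]1=[O:6]>>Oc1c(c(nc2c(cccc21)C(F)(F)F)[C@@H]([NH:5][C@@:8](Oc1ccccc1)([OH:2])OC(C)(C)C)CC)C(=O)Nc1sccn1.[n:9]1[c:1]([OH:6])cccc1`: two bonds have to form, O2-H9 and H5-O6, and two have to break, N5-H5 and N9-H9. As drawn, the step is a proton relay via 2-pyridone which converts a zwitterionic tetrahedral adduct into the neutral form.

What stands around these atoms? In the substrate N5 bears the positive formal charge, carries H5 and is bonded to C8. C8 holds O2, which bears the negative formal charge, along with a phenoxy group and a tert-butoxy group. In the pyridone N9 carries H9, and N9 and O6 both stand on C1. In the products the former H9 sits on O2 and the former H5 sits on O6, so the pyridone gives up H9 at N9 and takes on H5 at O6.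

What has to be known? How long are the two bonds that must break, and how far have all four changed at the saddle point? For the reactants, the calculation returns N5-H5 at 1.04 Å in the path's first minimum and N9-H9 measuring 1.04 Å at the path's start. The new bonds need a yardstick as well: O2-H9 measuring 0.99 Å at the path's end and H5-O6 measuring 0.99 Å at the path's end.

With those in hand, what does the saddle point look like? Of the two contacts being made, H5-O6 in the transition state, 1.18 Å, is shorter than O2-H9, 1.41 Å. And what of the hydrogens on N5 and N9? N9-H9 at the saddle, 1.11 Å, is shorter than N5-H5, 1.33 Å.

Lengths leave a question open: how much bonding is present at each contact? For that measure, bond orders are of Wiberg's kind, by GFN2-xTB. The contacts being made show a bond order of 0.21 for O2-H9 in the transition structure and a bond order of 0.47 for H5-O6. And the bonds being lost? They stand at a bond order of 0.38 for N5-H5 and a bond order of 0.67 for N9-H9.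

Two further bonds sit beside H5 and H9: C8-O2, drawn single on both sides, and O6-C1, which becomes single as drawn. What do they carry at the saddle point? The calculation assigns them a bond order of 1.23 for C8-O2 and a bond order of 1.33 for O6-C1.

Only now the energy. On that count, counting starts at the starting minimum, with gas-phase electronic energy, if nothing else is said; in that minimum the molecules form one complex. Both energies and geometries were computed with the neural network potential OrbMol v2.

How high is the barrier? The calculation finds a barrier that comes to 6.2 kcal/mol. And what is the balance between the two sides? The step shows a reaction energy of -3.0 kcal/mol between the minima at either end, the products staying together as one complex. The path was followed from a single initial conformer. The potential approximates ωB97M-V in def2-TZVPD. The energy of the saddle point was lowered by three tenths of a kcal/mol, a correction fitted to DFT on related steps.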